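`C[C:8]#[N+:5][O-:4].C1CC[C:2](=[S:7])CC1`

A methyl group sits on C8 of acetonitrile oxide, and C2 of cyclohexanethione stands in a six-membered carbocycle, flanked by two ring methylene groups, with S7 as its remaining partner: `C[C:8]#[N+:5][O-:4].C1CC[C:2](=[S:7])CC1>>C[C:8]1=[N:5][O:4][C:2]2(CCCCC2)[S:7]1`. As drawn, from left to right, this step is a 1,3-dipolar cycloaddition of a nitrile oxide to a thiocarbonyl group. On the left stand two separate molecules. In the nitrile oxide, C8 is triple-bonded to N5, which bears a formal positive charge, and N5 is single-bonded to O4, which bears a formal negative charge. The thiocarbonyl compound has a double bond between C2 and S7. On the right stands one uncharged spiro compound, in which C2 is shared between the carbocycle and a new five-membered ring of C8, N5, O4, C2 and S7. Two bonds form: C8-S7 joins the carbon end of the nitrile oxide to sulfur, and O4-C2 joins its oxygen end to the thiocarbonyl carbon. S7-C2 drops to a single bond. C8-N5, triple on the left, is drawn double on the right. In the product, C2 bears O4, S7 and the two ring methylene groups, while C8 bears S7, N5 and the methyl group. A reaction energy is the difference between the separate, relaxed molecules of the two sides; the energies are electronic, in the gas phase; one set of geometries, optimised at B3LYP-D3(BJ)/def2-SVP, serves both levels. For this step the calculation gives a reaction energy of -42.0 kcal/mol at B3LYP-D3(BJ)/def2-SVP and of -38.8 kcal/mol at B3LYP-D3(BJ)/def2-TZVP; that is a shift of +3.2 kcal/mol. Among the 71 steps counted for this class, the shift has a median of +2.3 kcal/mol, eight of ten from +1.0 kcal/mol to +3.2 kcal/mol; this step, one of those counted, lies at the upper end of that span. For a further step of this class, its reaction energy at B3LYP-D3(BJ)/def2-SVP plus 2.3 kcal/mol stands for the one at B3LYP-D3(BJ)/def2-TZVP, usually to within 1.3 kcal/mol, that span's farthest reach from its median; what the margin covers is the shift's spread among the counted steps, not the error of either level. This step by the rule: -42.0 kcal/mol plus 2.3 kcal/mol comes to -39.7 kcal/mol, where B3LYP-D3(BJ)/def2-TZVP gives -38.8 kcal/mol, a gap of 0.9 kcal/mol, inside the margin.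

How often such an estimate holds was counted on some computed cases of the class; for further cases it may hold less often.

On the same geometries the more reliable ωB97M-V/def2-TZVP gives this step a reaction energy of -48.7 kcal/mol.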